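Notes to myself on one step: `CC[C:3]#[N+:7][CH2-:4].N#CC[CH:1]=[CH2:6]>>CC[C:3]1=[N:7][CH2:4][C@H:1](CC#N)[CH2:6]1`.

On seeing these structures the forecaster thought that a highly reactive dipole would meet a plain terminal alkene. As drawn, from left to right, this step is a 1,3-dipolar cycloaddition of a nitrile ylide to an alkene. Partner A is `[CH2-:4][N+:7]#[C:3]CC`, which bears C3, C4 and N7, and partner B is `[CH2:6]=[CH:1]CC#N`, which bears C1 and C6.

Reading the drawing: C3 carries the ethyl group, C1 carries the cyanomethyl arm, and C6 is the bare methylene end of the alkene. N7 carries the formal plus charge and C4 the formal minus charge. C3-C6 forms and C4-C1 forms, while C6-C1 drops to a single bond and C3-N7 drops to a double bond. The product has a five-membered ring holding one nitrogen and a carbon-nitrogen double bond.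

The forecaster reasoned that the methylene next to the cyano group would insulate the alkene from it. It reasoned that such a dipole would add to so plain an alkene with ease, and that the climb from the complex of the two partners would be a low one. The forecaster expected C3-C6 to be the shorter and more developed of the two forming bonds, since it would pair the supposedly electrophilic nitrile carbon with the unsubstituted alkene end; that polarity is probably mistaken, as the nitrile carbon is usually the nucleophilic end of such an ylide. It reasoned that the cyanomethyl arm on C1 would leave C4-C1 longer and slower to develop. The forecaster concluded that a low barrier and a strongly exothermic ring closure would put the transition state early, with both bonds still long.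

Now the calculation. Here the level is ωB97M-V/def2-TZVP//B3LYP-D3(BJ)/def2-SVP in the gas phase, energies are told in electronic energy and a barrier is measured from the complex of the two partners, save where something else is named. The first energy to look at is a barrier that comes to 8.2 kcal/mol above the complex of the two partners, in electronic energy at ωB97M-V/def2-TZVP//B3LYP-D3(BJ)/def2-SVP in the gas phase. The blind forecast of 10.0 kcal/mol for the barrier in electronic energy above the complex of the two partners at ωB97M-V/def2-TZVP//B3LYP-D3(BJ)/def2-SVP in the gas phase proved 1.8 kcal/mol too high, which counts as a hit. For the whole step, the calculation has a reaction energy that comes to -74.6 kcal/mol between the minima at the two ends of the path, in electronic energy at ωB97M-V/def2-TZVP//B3LYP-D3(BJ)/def2-SVP in the gas phase.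

What do the partners pay at the saddle point? The electronic distortion energy of partner B at B3LYP-D3(BJ)/def2-SVP in the gas phase, 5.0 kcal/mol, is smaller than that of partner A, 9.6 kcal/mol. Set against that comes an electronic interaction energy of -13.9 kcal/mol between the two distorted partners at the transition state at B3LYP-D3(BJ)/def2-SVP in the gas phase.

Now the geometry there. The optimised structure has C3-C6 measuring 2.37 Å at the transition state; the forecast of 2.25 Å for C3-C6 proved 0.12 Å too short, which counts as a hit. The second forming bond is next, with C4-C1 measuring 2.59 Å. The forecast of 2.50 Å for C4-C1 proved 0.09 Å too short, which counts as a hit. Side by side, C4-C1 at the transition state, 2.59 Å, is longer than C3-C6, 2.37 Å. For scale, the ring of the product has C3-C6 measuring 1.52 Å at the product end of the path and C4-C1 measuring 1.56 Å.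

The saddle point carries a single imaginary frequency of 285i cm-1, and C3-C6 makes up 38% of the stretching of the two forming bonds in the imaginary mode. C4-C1 makes up 62% of the stretching of the two forming bonds in the imaginary mode.

By bond order is meant the Wiberg bond order in the IAO basis, by charge the IAO charge, at B3LYP-D3(BJ)/def2-SVP. In those terms the structure shows C3-C6 with a bond order of 0.25 at the transition state and C4-C1 with a bond order of 0.22. The bonds already present in the partners come in with C6-C1 with a bond order of 1.70 and C4-N7 with a bond order of 1.44. On charge, partner A has given up 0.14 e of charge at the transition state, and partner B has taken up 0.14 e of charge at the transition state.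

Along the path C3-C6 and C4-C1 change together, and along the path the bonds change in one stage. How far have they come? The two forming bonds have made 24% of their change in bond order on average at the transition state, and at the transition state, C3-C6 and C4-C1 are about equally far along. On the look of the saddle point, the blind forecast that the transition state would be early holds: this is an early transition state.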